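`[H]/N=C(\N)[C:6](N)([C-:8]=[NH2+:3])[NH2:4]`

Two bonds carry the step: C8-N4 forms and C6-N4 breaks. In the reactant `[H]/N=C(\N)[C:6](N)([C-:8]=[NH2+:3])[NH2:4]`, C6 is a carbon with four single bonds. It holds two amino groups, one of them N4, the amidine carbon and C8. C8 is drawn with a negative formal charge and a double bond to N3, which is drawn with the positive charge. The amino group N4 leaves C6 and arrives at the neighbouring atom C8. In the product `[H]/N=C(\N)[C:6](N)=[C:8]([NH2:4])[NH2:3]` both formal charges are gone. C8 now bears the amino groups N3 and N4. As drawn, C8-N3 drops to a single bond, and C6-C8 rises to a double bond.

At the saddle point the atoms C6, C8 and N4 form a ring of three. N3 stands outside that ring, and so does the changing bond C8-N3.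

The saddle point and the minima on both sides of it were optimised at B3LYP-D3(BJ)/def2-SVP in the gas phase. Every other level is a single point on those same structures. How high is the barrier for moving N4 across, and how does the number depend on the level that is named with it? As a convention, what follows is electronic energy at B3LYP-D3(BJ)/def2-SVP in the gas phase wherever nothing else is named, with each barrier counted from the minimum at the reactant end of the path.

The shifts come before the barriers. The geometry's own level differs from its plain parent only in the dispersion term: at B3LYP-D3(BJ)/def2-SVP, in electronic energy, the D3(BJ) dispersion term moves the barrier, counted from the minimum at the reactant end of the path, by 0.8 kcal/mol, which counts as about the same. Next in the order of levels comes a change of both functional and basis set: set against B3LYP-D3(BJ)/def2-SVP, M06-2X/def2-TZVP//B3LYP-D3(BJ)/def2-SVP raises the barrier, counted from the minimum at the reactant end of the path, by 3.7 kcal/mol, both in electronic energy in the gas phase. For the remaining level, set against B3LYP-D3(BJ)/def2-SVP, ωB97M-V/def2-TZVP//B3LYP-D3(BJ)/def2-SVP raises the barrier, counted from the minimum at the reactant end of the path, by 5.2 kcal/mol, both in electronic energy in the gas phase.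

The barriers themselves are taken in that order of levels: with the saddle point and the minima on both sides kept as optimised at B3LYP-D3(BJ)/def2-SVP, the barrier in electronic energy above the minimum at the reactant end of the path in the gas phase comes to 34.4 kcal/mol at B3LYP-D3(BJ)/def2-SVP, 33.6 kcal/mol at B3LYP/def2-SVP, 38.1 kcal/mol at M06-2X/def2-TZVP and 39.5 kcal/mol at ωB97M-V/def2-TZVP.

What do the same levels say about the energy between the two minima? At the geometry's own level the calculation finds a -46.7 kcal/mol reaction energy in electronic energy between the minima at the two ends of the path at B3LYP-D3(BJ)/def2-SVP in the gas phase. With the dispersion term left out the result is a -47.6 kcal/mol reaction energy in electronic energy between the minima at the two ends of the path at B3LYP/def2-SVP//B3LYP-D3(BJ)/def2-SVP in the gas phase. The third level gives a -43.8 kcal/mol reaction energy in electronic energy between the minima at the two ends of the path at M06-2X/def2-TZVP//B3LYP-D3(BJ)/def2-SVP in the gas phase. The fourth yields a -41.3 kcal/mol reaction energy in electronic energy between the minima at the two ends of the path at ωB97M-V/def2-TZVP//B3LYP-D3(BJ)/def2-SVP in the gas phase.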